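Which bonds does the step `C[S@@:7](=[N:3]S(=O)(=O)c1ccoc1)[C:6](C)(C)[CH3:8]>>C[S:7][NH:3]S(=O)(=O)c1ccoc1.C[C:6](C)=[CH2:8]` make and break, and what barrier does it carry?

The bond H8-N3 has to be made, and the bonds H8-C8 and C6-S7 have to be broken. As drawn, from left to right, this step is a syn elimination of a sulfilimine over five centres, the nitrogen taking the beta hydrogen, giving an alkene and a sulfenamide.

The reactant `C[S@@:7](=[N:3]S(=O)(=O)c1ccoc1)[C:6](C)(C)[CH3:8]` is a single neutral molecule built around the sulfur S7. As drawn, S7 bears three groups: a methyl group, the tertiary carbon C6, and N3, which it holds by a double bond. The drawing gives S7 a defined configuration. C6 carries three carbons besides S7, namely two methyl groups and the methyl carbon C8, and with them it makes up a tert-butyl group on sulfur. H8 is one of the three hydrogens of C8. Apart from S7, N3 carries a sulfonyl group with two oxygens on its sulfur. That sulfonyl sulfur stands on a carbon of a furan ring, a five-membered ring with one oxygen, and this ring carbon is not adjacent to the ring oxygen. The five reacting atoms lie in the drawn chain N3, S7, C6, C8, H8, with N3 at one end and H8 at the other.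

C8-C6 rises to a double bond in the alkene `[CH2:8]=[C:6](C)C`, where C6 now bears two methyl groups and C8 is a methylene end. The sulfenamide `C[S:7][NH:3]S(=O)(=O)c1ccoc1` holds the new H8-N3 bond: N3 now bears the former H8, the sulfonyl group and S7, and S7 bears only the methyl group and N3, each by a single bond.

B3LYP-D3(BJ)/def2-SVP for energies, geometries and harmonic frequencies alike, an ideal gas at 298.15 K and 1 atm; in this class one molecule passes through the saddle point, and barriers count from the reactant at its lowest located minimum. The Gibbs free energy of activation is the electronic barrier plus the changes in zero-point energy and thermal enthalpy, plus the entropy term, which is minus the temperature times the change in entropy. The correction of -3.4 kcal/mol carries this step's electronic barrier, 17.7 kcal/mol, to the barrier in free energy, 14.3 kcal/mol. Over 95 counted steps of the class: a median correction of -3.6 kcal/mol, -4.2 kcal/mol to -3.1 kcal/mol for four in five; this step's correction lies inside that range. A margin of 0.6 kcal/mol around the electronic barrier less 3.6 kcal/mol took in at least four in five of these steps: keep it for a further step. Applied here the rule yields 14.1 kcal/mol, the calculation 14.3 kcal/mol; that leaves 0.2 kcal/mol, which is inside the margin. This step's electronic barrier is better taken from ωB97M-V/def2-TZVP, which on the same geometries gives 31.0 kcal/mol.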